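Question: how high is the barrier of this step, and from where is it counted?

In `C/[N:3]=[N+:6](\C)[N-:1]C1CC1.C[CH:7]=[CH2:8]>>C[N:3]1[N:6](C)[N:1](C2CC2)[CH2:8][C@H:7]1C`, N3 and N6 each carry a methyl group, N1 carries a cyclopropyl group, C7 bears a methyl group and C8 is a methylene end. N6 has the formal positive charge and N1 the formal negative charge. Two bonds form, N3-C7 and N1-C8, and they close a ring of five atoms. N3-N6 drops to a single bond, and C7-C8 drops to a single bond. As drawn, from left to right, this step is a 1,3-dipolar cycloaddition of an azimine to an alkene.

The forecaster reasoned that the nitrogen chain is electron-rich and would use the alkene as the electron acceptor. It expected only a weak interaction with so mildly activated an alkene. It also expected the groups on the end nitrogens to raise the barrier. The forecaster reasoned that two pi bonds becoming two sigma bonds would release energy strongly. It expected the two weak nitrogen-nitrogen single bonds of the product to erode that gain, and the lost delocalisation of the dipole should erode it further. The substituents on the saturated ring should take away a further share.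

For the energies that follow, unless the sentence names something else, read every energy as electronic energy at ωB97M-V/def2-TZVP on geometries from B3LYP-D3(BJ)/def2-SVP in the gas phase and every barrier as measured from the separated molecules. This step's numbers are for its endo transition state. The calculation gives a 12.4 kcal/mol barrier above the separated molecules, in electronic energy at ωB97M-V/def2-TZVP//B3LYP-D3(BJ)/def2-SVP in the gas phase. The blind forecast of 16.0 kcal/mol for the barrier in electronic energy above the separated molecules at ωB97M-V/def2-TZVP//B3LYP-D3(BJ)/def2-SVP in the gas phase turned out 3.6 kcal/mol too high.

A second starting point is the complex that the two partners form, and from it the climb comes out as an 18.3 kcal/mol barrier above the complex of the two partners, in electronic energy at ωB97M-V/def2-TZVP//B3LYP-D3(BJ)/def2-SVP in the gas phase. The gap between the two zeros can also be read at the level that supplied the geometries. There, counted from the complex of the two partners the barrier in electronic energy at B3LYP-D3(BJ)/def2-SVP in the gas phase is 7.5 kcal/mol higher than counted from the separated molecules. Keep basis-set superposition in mind: with a double-zeta basis, partners that sit close use each other's basis functions, so the complex and the saddle point both come out a few kcal/mol too low relative to the separated molecules.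

The level of theory is the next thing to vary, on unchanged geometries. Side by side, with the saddle point and the minima on both sides kept as optimised at B3LYP-D3(BJ)/def2-SVP, the barrier in electronic energy above the separated molecules in the gas phase comes to 6.8 kcal/mol at B3LYP-D3(BJ)/def2-SVP, 7.2 kcal/mol at M06-2X/6-31G(d), 12.2 kcal/mol at M06-2X/def2-TZVP, 5.5 kcal/mol at PBE0-D3(BJ)/def2-SVP and 12.4 kcal/mol at ωB97M-V/def2-TZVP. Taken one by one, with B3LYP-D3(BJ)/def2-SVP as the reference, M06-2X/6-31G(d)//B3LYP-D3(BJ)/def2-SVP moves the barrier, counted from the separated molecules, by no more than 0.4 kcal/mol, in electronic energy in the gas phase: the two values count as about the same. Next in the comparison, with B3LYP-D3(BJ)/def2-SVP as the reference, M06-2X/def2-TZVP//B3LYP-D3(BJ)/def2-SVP gives a barrier, counted from the separated molecules, that is 5.4 kcal/mol higher, in electronic energy in the gas phase. Finally, with B3LYP-D3(BJ)/def2-SVP as the reference, PBE0-D3(BJ)/def2-SVP//B3LYP-D3(BJ)/def2-SVP gives a barrier, counted from the separated molecules, that is 1.3 kcal/mol lower, in electronic energy in the gas phase.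

The continuum models come last, one solvent at a time. For the polar solvent, the barrier, counted from the separated molecules, rises by 4.5 kcal/mol on the way from the gas phase into a conductor-like polarizable continuum model of acetonitrile, at B3LYP-D3(BJ)/def2-SVP, in electronic energy, and the barrier, counted from the separated molecules, rises by 3.9 kcal/mol on the way from the gas phase into the SMD (solvation model based on density) continuum model of acetonitrile, at B3LYP-D3(BJ)/def2-SVP, in electronic energy. For the other solvent, the barrier, counted from the separated molecules, rises by 2.5 kcal/mol on the way from the gas phase into a conductor-like polarizable continuum model of toluene, at B3LYP-D3(BJ)/def2-SVP, in electronic energy, and the barrier, counted from the separated molecules, rises by 1.6 kcal/mol on the way from the gas phase into the SMD (solvation model based on density) continuum model of toluene, at B3LYP-D3(BJ)/def2-SVP, in electronic energy.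

Now to where the step leads. The step has a reaction energy of -32.1 kcal/mol between the minima at the two ends of the path, in electronic energy at ωB97M-V/def2-TZVP//B3LYP-D3(BJ)/def2-SVP in the gas phase. The path shows a reaction energy of -27.5 kcal/mol between the minima at the two ends of the path, in electronic energy at B3LYP-D3(BJ)/def2-SVP in the gas phase. The ring product stands at a reaction energy of -50.2 kcal/mol between the separate, relaxed molecules of the two sides, in electronic energy at ωB97M-V/def2-TZVP//B3LYP-D3(BJ)/def2-SVP in the gas phase. The blind forecast of -31.0 kcal/mol for the reaction energy in electronic energy between the separate, relaxed molecules of the two sides at ωB97M-V/def2-TZVP//B3LYP-D3(BJ)/def2-SVP in the gas phase turned out 19.2 kcal/mol too high.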